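The forecaster had before it the drawn structures, the list of bonds that change, the level of theory and the medium, and no number from the calculation itself. The reactant is `CCC(O)CN(C)N`, written with labels as `CN(N)C[CH:9]([OH:4])[CH2:5]C`. In it C9 bears the hydrogen H9, the hydroxyl oxygen O4, the ethyl group through C5, and a methylene group that is bonded to the methylated nitrogen of a hydrazine unit. On the product side stand two molecules, `[H]/[O+:4]=[C-:9]/CN(C)N` and `C[CH3:5]`. Between the two drawings C9-H9 breaks, C9-C5 breaks and C5-H9 forms. C9 is then left with two neighbours, O4 and the methylene carbon, and is drawn with a formal negative charge next to a formally positive O4. The three reacting atoms C9, H9 and C5 form a ring of three atoms at the transition state.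

The forecaster pictured the step as the reverse of a singlet carbene inserting into a carbon-hydrogen bond of ethane. It reasoned that such insertions should meet almost no barrier of their own, so that the fragmentation would have to pay nearly the whole reaction energy and something beyond it. The forecaster judged that turning a saturated alcohol carbon into a divalent carbon should be very costly. It thought that lone-pair donation from the oxygen would soften this cost, but that the cost would remain beyond that of an ordinary bond reorganisation. For the geometry, the forecaster argued that the saddle point should look like the carbene and ethane with the insertion just beginning, and it therefore expected a late transition state. The ethyl carbon was expected to stand well away from C9. The hydrogen was expected to sit roughly between its two carbon partners, at a stretched distance from C9.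

Turning to the geometry, the calculation gives lengths of 1.42 Å for C5-H9 and 1.20 Å for C9-H9 and 2.29 Å for C9-C5 at the transition state. On the two bonds to the hydrogen: C5-H9 at the transition state, 1.42 Å, is longer than C9-H9, 1.20 Å. How much bonding remains at these distances is a matter of bond orders, and here charges are IAO charges and bond orders are Wiberg bond orders in the IAO basis, at B3LYP-D3(BJ)/def2-SVP on the data set's geometries. The calculation gives a C5-H9 bond order of 0.30 at the transition state, a C9-H9 bond order of 0.63 and a C9-C5 bond order of 0.54. The bond to oxygen shows a C9-O4 bond order of 1.14. On how far each has come: C5-H9 has made 31% of its change in bond order, C9-H9 has made 32% of its change in bond order, and C9-C5 has made 45% of its change in bond order. As a single figure, on average the three forming and breaking bonds stand at 36% of their change in bond order, and the calculation assigns a synchronicity of 0.87 at the transition state. The charges in the three-atom ring are given as C9 with a charge of -0.05 e at the transition state, H9 with a charge of 0.17 e and C5 with a charge of -0.32 e.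

For the energies a convention is needed: the level is B3LYP-D3/TZVP in the gas phase and the energies are given in electronic energy, unless something else is named; a barrier is counted from the reactant as the data set optimised it on its own. The RGD1 data set gives the energies, at B3LYP-D3/TZVP; ours, on the set's geometries, are the bond orders and charges, at B3LYP-D3(BJ)/def2-SVP; the set assigned the saddle point to this reaction with a trained classifier, and it reports no path followed from it at a DFT level. The calculation gives a barrier of 82.2 kcal/mol in electronic energy at B3LYP-D3/TZVP in the gas phase (above the reactant as the data set optimised it on its own). For the two sides it gives a reaction energy of 59.8 kcal/mol in electronic energy at B3LYP-D3/TZVP in the gas phase (between the molecules of the two sides, each as the data set optimised it on its own). For the back reaction, ethane and the divalent carbon species recombining, the calculation gives a reverse barrier in electronic energy at B3LYP-D3/TZVP in the gas phase (above the separate products, each as the data set optimised it on its own) that comes to 22.4 kcal/mol. At this level, and counted from the separate products, that is higher than the forecaster's expectation of almost no barrier for the insertion.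

What remains is the comparison, item by item. On the barrier: the blind forecast of 80.0 kcal/mol for the barrier in electronic energy at B3LYP-D3/TZVP in the gas phase (above the reactant as the data set optimised it on its own) was 2.2 kcal/mol too low. On the position of the transition state: the blind forecast that the transition state would be late does not hold: the transition state is early. On the bond from C9 to the hydrogen: the blind forecast of 1.45 Å for C9-H9 at the transition state was 0.25 Å too long. On the carbon-carbon distance: the forecast of 2.25 Å for C9-C5 was 0.04 Å too short, which counts as a hit.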